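Start with the rings. In molecule A, `CNC(=O)[NH:8][c:2]1cnc(NCCNc2ccc([N+]([O-])=[O:6])c(N)n2)[n:7][c:3]1-[c:10]1[cH:1]cc(Cl)c[c:5]1Cl`, a pyrimidine ring is joined through the single bond C3-C10 to a benzene ring with chlorines on it. The pyrimidine also holds a urea nitrogen, N8, and an amine chain that runs through an ethylene link out to an aminonitropyridine. In molecule B, `Cc1ncc2c(n1)n[c:19]([NH:13]C)[c:11](-[c:18]1[c:16]([Cl:14])ccc[c:20]1[Cl:17])[cH:12]2`, a pyrimidine fused to a pyridine is joined through C11-C18 to a benzene ring with chlorines on it. The fused system also holds a methyl group and a methylamino group.

Each shows a turn about the bond linking two aromatic rings, through the plane. At first glance the axes look alike, with a nitrogen heterocycle on one side and a chlorinated benzene on the other. A neural network potential named OrbMol v2 yielded the energies and structures. What differs is who sits beside each axis, which is where to look before touching any energy. Next to the axis of molecule A, C2 bears a nitrogen substituent, N7 is bare, C5 bears a chlorine and C1 bears a hydrogen. Around C11-C18 of molecule B, C19 bears a nitrogen substituent, C12 bears a hydrogen, C20 bears a chlorine and C16 bears a chlorine. Which of them has the higher barrier?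

Take molecule A through the turn first. At the transition state C2 of molecule A faces C1 and N7 faces C5. The angle between the two ring planes of molecule A is about 55° before the turn, 9° in the transition structure and about 45° after the turn. The potential aims to copy ωB97M-V with def2-TZVPD. Now the labels: H8 sits on the urea nitrogen, H1 sits on the benzene ring, and O6 belongs to the nitro group at the far end of the chain. Where C2 of molecule A passes C1, H8···H1 closes to 2.01 Å in the transition structure. Before the turn the distance H8···O6 of molecule A is 4.6 Å, at the saddle point 2.1 Å, after the turn 2.2 Å. A turn about N8-C2 of molecule A comes with the motion. Gas-phase electronic energy is meant, measured from the first minimum. The turn comes with a barrier of 8.3 kcal/mol for molecule A. Each barrier comes from one starting conformer only. The end of molecule A lies at 0.6 kcal/mol against the start, which counts as level.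

Now the fused system, where H13 sits on the methylamino nitrogen and H12 sits on C12. In the flat form of molecule B C19 lines up with C16, and C12 with C20. The twist of one ring against the other of molecule B is about 85° before the turn, 12° at the saddle point and about 85° after the turn. The torsion C19-C11-C18-C20 of molecule B is 171° at the saddle. At the transition state, where C19 of molecule B meets C16, H13···Cl14 is down to 2.25 Å. Where C12 of molecule B passes C20, the nearest approach is H12···Cl17 at 2.32 Å. Next, the bond and its neighbouring angle. C11-C18 of molecule B is 1.48 Å before the turn, 1.50 Å at the saddle and 1.48 Å after the turn. The angle C12-C11-C18 of molecule B moves from 122° through 119° in the transition state to 122°. This passage carries a 35.7 kcal/mol barrier for molecule B. The end minus the start of molecule B comes to 0.0 kcal/mol, and the two count as level. One transition state was located per molecule, and more may exist.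

Back to the question from the drawings. Molecule A passes over a barrier 27.4 kcal/mol lower than that of molecule B. Keep in mind the urea arm and the chain out to the nitro group in molecule A, and the fused rings with their methyl group in molecule B. The molecules differ in more than the groups next to the axis.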